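At the reactant end of the path, before any bond has started to change, the two partners are the molecules on the left of this scheme: `[CH:8]#[N+:2][CH2-:6].CC(C)(C)C(=O)[CH:7]=[CH2:1]>>CC(C)(C)C(=O)[C@H:7]1[CH:8]=[N:2][CH2:6][CH2:1]1`. As drawn, from left to right, this step is a 1,3-dipolar cycloaddition of a nitrile ylide to an alkene.

The nitrile ylide `[CH:8]#[N+:2][CH2-:6]` is a chain of three heavy atoms. C8 at one end carries a single hydrogen and is joined to the central nitrogen, N2, by a triple bond, and N2 bears the formal positive charge. C6 at the other end is a methylene carbon with two hydrogens, singly bonded to N2, and it bears the formal negative charge. This chain has no substituent, and both of its termini, C8 and C6, carry hydrogen alone.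

The alkene `CC(C)(C)C(=O)[CH:7]=[CH2:1]` has its double bond between C7 and C1. C1 is the terminal methylene carbon, with two hydrogens and no substituent. C7 has one hydrogen and a carbonyl carbon attached, and that carbonyl carbon in turn carries a tert-butyl group. The alkene is thus also a ketone, with its carbonyl group directly on one of the two alkene carbons. The carbonyl oxygen and the tert-butyl group appear unchanged on the right of the scheme.

Two bonds form in this step. C8-C7 forms between the hydrogen-bearing end of the ylide next to the triple bond and the substituted alkene carbon. C6-C1 forms between the methylene end of the ylide and the unsubstituted alkene carbon. C7-C1 drops to a single bond. N2-C6 is drawn as a single bond on both sides of the scheme. No bond is drawn as breaking.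

The product `CC(C)(C)C(=O)[C@H:7]1[CH:8]=[N:2][CH2:6][CH2:1]1` is neutral as drawn and contains a five-membered ring, which runs through C7, C8, N2, C6 and C1 and back to C7. A double bond stands between C8 and N2. C7 is a stereocentre as drawn, and it holds the ring's one substituent, the carbonyl group with its tert-butyl group. In the transition state of this step the carbonyl group is s-cis to the reacting C7-C1 double bond.

How far a bond has come means the share that it has made of its change in Wiberg bond order between the path's two ends; energies are electronic, at B3LYP-D3(BJ)/def2-SVP, in the gas phase, counted from the complex of the two partners. This step's barrier is 4.7 kcal/mol and its reaction energy -62.0 kcal/mol. The saddle point has C8-C7 at 2.57 Å (bond order 0.17) and C6-C1 at 2.35 Å (bond order 0.28). On the mean the two forming bonds have come 22% of their way at the saddle point; the 166 steps of its class computed alike show a median of 23%, eight of ten between 17% and 27%: this step lies inside that span. Halved at the median of their reaction energies, -61.9 kcal/mol, these steps show a median of 22% at the saddle points of the more downhill half and of 24% in the other half: in this class the bonds have come less far at the saddle points of the more downhill steps; this step is of the more downhill half. Taken class by class, 87 classes computed alike: the classes' saddle points lie at a median of 27% in the third with the most downhill median reaction energies (-107.9 kcal/mol to -31.5 kcal/mol), 39% in the middle third, 51% in the third at the uphill end (-9.5 kcal/mol to +39.7 kcal/mol); this step's class, at -61.9 kcal/mol, belongs to the first third; for related steps textbooks know this direction, the more downhill the earlier the saddle point, as the Hammond postulate. For steps of this kind the more reliable ωB97M-V/def2-TZVP puts the reaction energy about 8 kcal/mol lower than B3LYP-D3(BJ)/def2-SVP does, which would make it about -70 kcal/mol for this step. At ωB97M-V/def2-TZVP the median reaction energy for this step's class would be about -70 kcal/mol in place of -61.9 kcal/mol.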